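`C[c:10]1[n:11][cH:1][cH:2][n:3][n:5]1.CC(=O)[C:9](C)=[CH2:4]>>CC(=O)[C@@:9]1(C)[C@H:2]2[CH:1]=[N:11][C@:10](C)([N:5]=[N:3]2)[CH2:4]1`

`C[c:10]1[n:11][cH:1][cH:2][n:3][n:5]1.C[C:9](C)=[CH2:4]>>C[C@:10]12[N:11]=[CH:1][C@H:2]([N:3]=[N:5]1)[C:9](C)(C)[CH2:4]2`

One class holds both reactions shown: taken from left to right as drawn, either one is a Diels-Alder reaction of an azine with an alkene or allene.

The azine is the same in both reactions: a six-membered ring of three carbons, C1, C2 and C10, and three nitrogens, N3, N5 and N11, with a methyl group on C10. On the left-hand side of the acetyl member, that ring stands beside an alkene with a methylene end, C4, double-bonded to C9, and C9 carries a methyl group and an acetyl group. On the left-hand side of the methyl member, C9 carries two methyl groups. Each right-hand side is a single bicyclic molecule with C10 and C2 as bridgeheads, joined by three two-atom bridges: N11-C1, N5-N3 and C4-C9. Two bonds are new in both reactions: C10-C4 and C2-C9. C4-C9 drops to a single bond, as do C10-N5, N3-C2, C10-N11 and C1-C2. N5-N3 and N11-C1 each rise to a double bond. The changed group is the acetyl group of the acetyl member, which is a methyl group in the methyl member. On both sides of each reaction it sits on C9, an atom whose bonds change; on the right-hand side, C9 is bonded to the bridgehead C2.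

A reaction energy is, for both members, the difference between the separate, relaxed molecules of the two sides, left-hand side subtracted from right-hand side; at neither level is a structure relaxed again: reactants and products stand as optimised at B3LYP-D3(BJ)/def2-SVP; reaction energies are ranked with their signs, the more negative being the lower, and not ranked at 1.0 kcal/mol or less apart; only the level changes; the reaction energies stay electronic and in the gas phase.

For the reaction energy at B3LYP/def2-SVP the calculation returns 0.6 kcal/mol for the acetyl member and -2.1 kcal/mol for the methyl member; the difference comes to 2.7 kcal/mol, and the lower value belongs to the methyl member.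

The acetyl member has a reaction energy of -10.6 kcal/mol at B3LYP-D3(BJ)/def2-SVP, the methyl member one of -12.5 kcal/mol; the difference comes to 1.9 kcal/mol, and the lower value belongs to the methyl member.

Subtracting the acetyl member's reaction energy from the methyl member's gives the energy of a formal exchange: the methyl member's reaction forwards, the acetyl member's backwards.

Between B3LYP/def2-SVP and B3LYP-D3(BJ)/def2-SVP the shifts in reaction energy are -11.2 kcal/mol for the acetyl member, -10.4 kcal/mol for the methyl member; with its sign, the difference is -2.7 kcal/mol before and -1.9 kcal/mol after the change, 0.8 kcal/mol apart.

In this class, where 319 pairs of 277 reactions are counted, the median shift of a reaction energy is 10.3 kcal/mol in size, the median change of a difference 1.0 kcal/mol; eight in ten differences change by 2.0 kcal/mol or less; of 261 pairs with a lower member at B3LYP/def2-SVP, that member is still the lower at B3LYP-D3(BJ)/def2-SVP in 209, the other one in 1, and the call is too close in 51; the pairs counted for the class include this pair.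

For a pair of the class that was not counted, carry the difference at B3LYP/def2-SVP over unchanged; eight times out of ten the difference at B3LYP-D3(BJ)/def2-SVP lies within 2.0 kcal/mol of that; in 209 of the 261 ranked pairs the lower member stays the same; for a single reaction energy the median shift is 10.3 kcal/mol: at least twice a difference's 1.0 kcal/mol; the 2.0 kcal/mol reflects how the differences scatter, not how accurate either level is.

For this pair the rule is off by 0.8 kcal/mol, a miss within the 2.0 kcal/mol that covers eight pairs in ten; the methyl member stays the lower member, at B3LYP/def2-SVP and at B3LYP-D3(BJ)/def2-SVP.

How often such an estimate holds was counted on some computed cases of the class; for further cases it may hold less often.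

B3LYP-D3(BJ)/def2-SVP puts the reaction energies too high: on the same geometries ωB97M-V/def2-TZVP gives -15.9 kcal/mol for the acetyl member and -17.1 kcal/mol for the methyl member.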